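`COC(=O)C[C:6]#[N+:4][S-:1].COC(=O)O[CH:2]=[CH2:8]>>COC(=O)C[C:6]1=[N:4][S:1][CH2:8][C@H:2]1OC(=O)OC`

`CCC[C:6]#[N+:4][S-:1].COC(=O)O[CH:2]=[CH2:8]>>CCC[C:6]1=[N:4][S:1][CH2:8][C@H:2]1OC(=O)OC`

One class holds both reactions shown: taken from left to right as drawn, either one is a 1,3-dipolar cycloaddition of a nitrile sulfide to an alkene.

One group separates the two structures: the (methoxycarbonyl)methyl member has a (methoxycarbonyl)methyl group on C6, and the propyl member has a propyl group there. The left-hand side of each reaction holds two molecules. One is the nitrile sulfide, a chain of C6, N4 and S1, drawn with a positive charge on N4 and a negative charge on S1. The other, identical in the two members, is an alkene: C2 carries a methyl carbonate through an oxygen, and C8 is a methylene end. The right-hand side of each reaction holds one molecule, a five-membered ring of S1, N4, C6, C2 and C8, drawn with no formal charges.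

The right-hand side has two bonds that the left-hand side lacks: C6-C2 forms, and S1-C8 forms. No pair of bonded atoms is parted, but C6-N4 drops from a triple to a double bond, and C2-C8 drops to a single bond.

The changed group sits on C6 on both sides, directly on an atom whose bonds change. In the (methoxycarbonyl)methyl member, a methylene carbon joins C6 to the ester group, which stands one atom away from C6. In the propyl member, a three-carbon chain is bonded to C6 through its end carbon.

One definition serves both members: right-hand side less left-hand side, taken between the separate, relaxed molecules of the two sides; the reaction energies compared are electronic ones, for the gas phase; lower means more negative or less positive, and a lower member is named only where the two differ by more than 1.0 kcal/mol; the structures of reactants and products were optimised once, at B3LYP-D3(BJ)/def2-SVP, and both levels use them.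

The (methoxycarbonyl)methyl member's reaction energy at B3LYP-D3(BJ)/def2-SVP amounts to -48.2 kcal/mol, the propyl member's to -42.5 kcal/mol: a difference of 5.7 kcal/mol, and the (methoxycarbonyl)methyl member lies lower.

Taken at B3LYP-D3(BJ)/def2-TZVP, the reaction energy is -43.2 kcal/mol in the (methoxycarbonyl)methyl member's case and -38.9 kcal/mol in the propyl member's; the difference comes to 4.3 kcal/mol, and the lower value belongs to the (methoxycarbonyl)methyl member.

On paper, the propyl member's reaction forwards and the (methoxycarbonyl)methyl member's backwards add up to an exchange, whose energy is the propyl member's reaction energy less the (methoxycarbonyl)methyl member's.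

Putting B3LYP-D3(BJ)/def2-TZVP in place of B3LYP-D3(BJ)/def2-SVP shifts the (methoxycarbonyl)methyl member's reaction energy by +5.0 kcal/mol and the propyl member's by +3.6 kcal/mol: the difference goes from +5.7 kcal/mol to +4.3 kcal/mol, a change of 1.4 kcal/mol.

In this class, where 1,131 pairs of 621 reactions are counted, this change of level shifts a reaction energy by 3.6 kcal/mol and the difference within a pair by 0.5 kcal/mol, median sizes; in eight pairs out of ten the difference changes by at most 1.1 kcal/mol; for the 879 pairs that can be ranked at B3LYP-D3(BJ)/def2-SVP, the ranking at B3LYP-D3(BJ)/def2-TZVP is the same in 820, reversed in none and too close to call in 59; that count includes this pair.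

Given a further pair from this class, the difference at B3LYP-D3(BJ)/def2-SVP is kept as the estimate at B3LYP-D3(BJ)/def2-TZVP, with 1.1 kcal/mol either way covering eight cases out of ten; in 820 of the 879 ranked pairs the lower member stays the same; the 0.5 kcal/mol of a difference compares with 3.6 kcal/mol for a reaction energy on its own: at least double; the 1.1 kcal/mol reflects how the differences scatter, not how accurate either level is.

This pair: a change of 1.4 kcal/mol in the difference, outside the 1.1 kcal/mol that covers eight pairs in ten; and the (methoxycarbonyl)methyl member keeps the lower reaction energy from B3LYP-D3(BJ)/def2-SVP to B3LYP-D3(BJ)/def2-TZVP.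

How often such an estimate holds was counted on some computed cases of the class; for further cases it may hold less often.

The reaction energies are better taken from ωB97M-V/def2-TZVP, which on the same geometries gives -54.5 kcal/mol for the (methoxycarbonyl)methyl member and -49.0 kcal/mol for the propyl member.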